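Start with what you can read off the drawing, the groups on and next to the reacting atoms: `C[C:4]1=[C:10](c2ccccn2)[CH2:7][CH:9]=[CH:5][CH2:11]1>>C[c:4]1[c:10](-c2ccccn2)[cH:7][cH:9][cH:5][cH:11]1.[H][H]`. As drawn, from left to right, this step is a loss of dihydrogen from a cyclohexa-1,4-diene to an arene. What sits at the reacting carbons? C7 and C11 are the two methylene carbons of the six-membered ring, and you can find H7 on C7 and H11 on C11. Next to C7 stands C10, which bears a pyridyl group, attached through the pyridine carbon beside the nitrogen. Next to C11 stands C4, which bears a methyl group. The remaining ring atoms, C9 and C5, each carry one hydrogen. Which bonds break? H7-C7 and C11-H11 break, one on each methylene carbon, and H7-H11 forms, which gives you the dihydrogen molecule. And what happens in the ring? C7-C10, C7-C9, C4-C11 and C11-C5, drawn single in the diene, gain double-bond character, while C10-C4 and C5-C9, drawn double in the diene, become bonds of the benzene ring of the arene. Every structure stays as optimised in the gas phase; a solvent model changes the energy alone; one level serves throughout, B3LYP-D3(BJ)/def2-SVP, and the energies are electronic; every barrier is taken from the reactant at its lowest located minimum. In the gas phase this step's barrier is 44.7 kcal/mol; in a conductor-like polarizable continuum model of acetonitrile it is 44.5 kcal/mol: the change of medium shifts the barrier by -0.2 kcal/mol. Looking at all 117 counted steps of this class, a median shift of -0.3 kcal/mol is found, and a span of -0.5 kcal/mol to -0.1 kcal/mol for eight of ten; this step is one of the counted; it lies within that span. For a further step that belongs to this class, the barrier in the conductor-like model of acetonitrile is estimated as the one in the gas phase less 0.3 kcal/mol, plus or minus 0.2 kcal/mol (so far does the span reach from its median); the margin speaks of the shift alone and leaves open whether the continuum model is right; the margin of this class is larger than half of its median shift (0.2 kcal/mol against 0.3 kcal/mol): in eight of ten counted steps the barrier shifts the same way, by -0.5 kcal/mol at one end and -0.1 kcal/mol at the other. Carried out on this step, the rule gives 44.7 kcal/mol less 0.3 kcal/mol, that is 44.4 kcal/mol; the calculation in the conductor-like model of acetonitrile gives 44.5 kcal/mol; the gap, 0.1 kcal/mol, lies inside the margin; without the 0.3 kcal/mol of the rule the gap is 0.2 kcal/mol.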